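What is the barrier of this step, when one and the same saddle point can be quoted as so many different numbers?

Look first at what is drawn: `C[c:11]1[n:10][n:5][cH:4][n:8][n:7]1.CC(=O)N(C)[CH:2]=[CH2:9]>>CC(=O)N(C)[C@H:2]1[C@H:4]2[N:5]=[N:10][C@:11](C)([N:7]=[N:8]2)[CH2:9]1`. The six-membered ring of `C[c:11]1[n:10][n:5][cH:4][n:8][n:7]1` holds four nitrogens, with a methyl group on C11 and a hydrogen on C4. Nitrogens N7 and N10 flank C11, and N5 and N8 flank C4. In `[CH2:9]=[CH:2]N(C)C(C)=O`, C2 carries a nitrogen that bears a methyl group and an acetyl group, and C9 is a methylene end.

As drawn, from left to right, this step is a Diels-Alder reaction of an azine with an alkene.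

Two bonds form, C11-C9 and C4-C2. C9-C2 drops to a single bond. N7-N8 rises to a double bond, and so does N10-N5.

The forecaster reasoned that the four ring nitrogens should make the ring strongly electron-poor. It reasoned that the nitrogen on C2 should push density onto C9. The forecaster judged that this amide nitrogen would donate somewhat less than a free amine. It thought that the methyl group on C11 should add a small cost to the barrier. The forecaster reasoned that two new carbon-carbon single bonds would replace one carbon-carbon pi bond. It expected the step to release energy on that account.

Now for the height. Energies are given in electronic energy at ωB97M-V/def2-TZVP//B3LYP-D3(BJ)/def2-SVP in the gas phase, unless something else is named, and a barrier is counted from the separated molecules. The calculation gives a 14.3 kcal/mol barrier in electronic energy above the separated molecules at ωB97M-V/def2-TZVP//B3LYP-D3(BJ)/def2-SVP in the gas phase. The blind forecast of 14.0 kcal/mol for the barrier in electronic energy above the separated molecules at ωB97M-V/def2-TZVP//B3LYP-D3(BJ)/def2-SVP in the gas phase lies 0.3 kcal/mol under the calculated value and counts as a hit.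

One step on stands a 16.2 kcal/mol barrier in electronic energy with zero-point energy above the separated molecules at ωB97M-V/def2-TZVP//B3LYP-D3(BJ)/def2-SVP in the gas phase. Next comes a 15.2 kcal/mol barrier in enthalpy above the separated molecules at ωB97M-V/def2-TZVP//B3LYP-D3(BJ)/def2-SVP in the gas phase. The enthalpy of activation is the heat that must be taken up at constant pressure to bring the separated molecules to the saddle point.

Free energy is the next kind, and the harmonic treatment yields a 31.1 kcal/mol barrier in free energy (harmonic, 1 atm) above the separated molecules at ωB97M-V/def2-TZVP//B3LYP-D3(BJ)/def2-SVP in the gas phase. A separate treatment of the low modes brings a 31.0 kcal/mol barrier in free energy (low modes after Grimme, 1 atm) above the separated molecules at ωB97M-V/def2-TZVP//B3LYP-D3(BJ)/def2-SVP in the gas phase. The standard state is the last choice. The harmonic treatment then has a 29.2 kcal/mol barrier in free energy (harmonic, 1 M) above the separated molecules at ωB97M-V/def2-TZVP//B3LYP-D3(BJ)/def2-SVP in the gas phase. The low-mode treatment has a 29.1 kcal/mol barrier in free energy (low modes after Grimme, 1 M) above the separated molecules at ωB97M-V/def2-TZVP//B3LYP-D3(BJ)/def2-SVP in the gas phase.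

Now keep the geometries and change the method. On the geometries optimised at B3LYP-D3(BJ)/def2-SVP, the saddle point's and those of the minima on both sides, the barrier in electronic energy above the separated molecules in the gas phase comes to 9.6 kcal/mol at B3LYP-D3(BJ)/def2-SVP, 19.2 kcal/mol at B3LYP/6-31G(d), 14.1 kcal/mol at B3LYP-D3(BJ)/def2-TZVP, 13.3 kcal/mol at ωB97X-D/6-311+G(d,p) and 14.3 kcal/mol at ωB97M-V/def2-TZVP. Against the geometry's own level, going from B3LYP-D3(BJ)/def2-SVP to B3LYP/6-31G(d)//B3LYP-D3(BJ)/def2-SVP, in electronic energy in the gas phase, raises the barrier, counted from the separated molecules, by 9.6 kcal/mol. Likewise, going from B3LYP-D3(BJ)/def2-SVP to B3LYP-D3(BJ)/def2-TZVP//B3LYP-D3(BJ)/def2-SVP, in electronic energy in the gas phase, raises the barrier, counted from the separated molecules, by 4.5 kcal/mol. The third comparison runs the same way: going from B3LYP-D3(BJ)/def2-SVP to ωB97X-D/6-311+G(d,p)//B3LYP-D3(BJ)/def2-SVP, in electronic energy in the gas phase, raises the barrier, counted from the separated molecules, by 3.7 kcal/mol.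

Where does the step lead? The path has a reaction energy in electronic energy between the minima at the two ends of the path at B3LYP-D3(BJ)/def2-SVP in the gas phase that comes to -5.9 kcal/mol. It also shows a reaction energy in electronic energy between the minima at the two ends of the path at ωB97M-V/def2-TZVP//B3LYP-D3(BJ)/def2-SVP in the gas phase that comes to -11.6 kcal/mol. The two sides have a reaction energy in electronic energy between the separate, relaxed molecules of the two sides at ωB97M-V/def2-TZVP//B3LYP-D3(BJ)/def2-SVP in the gas phase that comes to -19.9 kcal/mol. The blind forecast of -25.0 kcal/mol for the reaction energy in electronic energy between the separate, relaxed molecules of the two sides at ωB97M-V/def2-TZVP//B3LYP-D3(BJ)/def2-SVP in the gas phase lies 5.1 kcal/mol under the calculated value.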